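`C=[C:10]=[N:8][CH:2]=[CH2:9].O=[CH:13]O>>C=[C:10](/[N:8]=[CH:2]\[CH3:9])[C:13](=O)O` is the first reaction of this case, and `OC[N:7]=[O:11].C[C:4](=O)[OH:3]>>C[C:4](=O)[N+:7](CO)([O-:11])[OH:3]` is the second reaction. Each starts from a carboxylic acid and a nitrogen compound with a double bond at nitrogen. Neither drawing holds a ring on either side.

The first reaction takes a ketenimine and formic acid. The ketenimine has a methylene carbon doubly bound to C10, and C10 is doubly bound in turn to N8. A vinyl group stands on N8, with C2 as its inner carbon and C9 as its terminal carbon. Formic acid holds H13 directly on its carbon C13, which also bears the carbonyl oxygen and the hydroxyl group. Two bonds form: C9-H13 and C13-C10. One bond breaks: C13-H13. Along the chain between the two new bonds, C10-N8 drops to a single bond, C2-N8 rises to a double bond and C9-C2 drops to a single bond. H13 thus moves from C13 to C9, and the acid carbon stays bound to its two oxygens. The methylene carbon keeps its double bond to C10 throughout. In the drawn product C9 is a methyl carbon, C2 and N8 share an imine double bond, and C10 holds the methylene group, N8 and a carboxylic acid group built on C13. The product has a carbon-carbon bond that joins the acid carbon to the old ketenimine, and a methyl group that neither reactant had. At the transition state the reacting atoms form a ring of six atoms. Its members are H13, C13, C10, N8, C2 and C9. All barriers here stand at ωB97M-V/def2-TZVP on geometries from B3LYP-D3(BJ)/def2-SVP in the gas phase; each barrier is counted from the separated molecules. Zero-point and thermal terms come from a frequency calculation at B3LYP-D3(BJ)/def2-SVP, at 298.15 K. The first reaction's barrier in kcal/mol: electronic energy 41.5; with zero-point energy 41.1; enthalpy 39.9; free energy (harmonic, 1 atm) 53.8; free energy (low modes after Grimme, 1 M) 52.0.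

The second reaction takes a nitroso compound and acetic acid. In the nitroso compound N7 is doubly bound to O11 and also carries a hydroxymethyl group. Acetic acid holds a methyl group and a carbonyl oxygen on C4, and its hydroxyl oxygen is O3. Two bonds form, N7-C4 and N7-O3, and both end on the nitrogen. One bond breaks: C4-O3. N7-O11 drops to a single bond. The hydroxymethyl group stays as it was drawn. In the product N7 has four neighbours: the hydroxymethyl carbon, C4, O3 and O11. C4 now belongs to an acetyl group on N7, and O3 keeps its hydrogen as a hydroxyl group on N7. O11 ends with a formal negative charge and N7 with a formal positive charge. The atoms C4 and O3, directly joined at the start, are joined at the end through N7. At the transition state three of the four named atoms form a ring, and a bond that changes lies outside it. For the second reaction, in kcal/mol: 39.6 in electronic energy, 41.7 with zero-point energy, 40.6 as an enthalpy, 55.1 as a free energy (harmonic, 1 atm), 53.1 as a free energy (low modes after Grimme, 1 M). From 1 atm to 1 M both free-energy barriers fall by 1.9 kcal/mol at 298.15 K (RT ln 24.46): in each reaction two molecules become one saddle point. The low modes' treatment after Grimme moves the first reaction's barrier by about 0.0 and the second's by about -0.1 kcal/mol in the last step, apart from the standard state.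

The two drawings share an outline. In each, the carbon of a carboxylic acid group gives up one neighbour and takes a new one. The neighbour given up is a hydrogen in the first reaction and the hydroxyl oxygen in the second reaction. The new neighbour is a carbon in the first reaction and the nitrogen in the second reaction. The acid's hydroxyl group stays whole in both drawings, on carbon in the first product and on nitrogen in the second product. The drawings part at the nitrogen. In the first reaction it keeps its two neighbours while its double bond passes along the chain; in the second reaction it goes from two neighbours to four and takes on a formal positive charge. The hydrogens of the first reaction sit on the vinyl and methylene carbons, on the acid carbon and on the hydroxyl oxygen. Those of the second reaction sit on the methyl and hydroxymethyl carbons and on the two hydroxyl oxygens. Side by side in the drawings, in the first reaction a hydrogen is among the atoms whose bonds form or break, in the second reaction none is; both start from two molecules and end as one; the two are paired because their electronic barriers lie within 5.0 kcal/mol, their heavy atoms within three, they share no molecule and are not of one class. In electronic energy the first reaction's barrier is the higher by 1.9 kcal/mol; in free energy (low modes after Grimme, 1 M) the second reaction's is, by 1.1 kcal/mol: the order has turned round. Step by step, the first reaction's barrier less the second's changes by -2.5 with zero-point energy, by -0.1 on the way to enthalpy, by -0.6 on the way to free energy and by +0.2 kcal/mol in the last step; a plus raises the first reaction's barrier against the second's. Of the four steps zero-point energy moves the gap most; that step leads in 57 of every 100 pairs of this kind (a hydrogen at the changing bonds in one reaction alone; both from two molecules to one) chosen as this one is, computed alike, in which one step leads at all. Zero-point energy shifts the first reaction's barrier by -0.4 and the second reaction's by +2.1 kcal/mol; the lower of the two steps is the first reaction's. Formic acid carries C13-H13, the bond that breaks, at its carbon atom, which also bears the carbonyl oxygen and the hydroxyl group. As drawn, the first reaction starts with seven bonds to hydrogen, the second with seven. Above 2,500 cm-1 the first reaction has seven modes in the two separate molecules and six at the saddle point, the second seven and seven; in both the first count equals the number of bonds to hydrogen atoms; the first reaction has one such mode fewer at its saddle point and one bond to hydrogen that breaks, C13-H13; the second reaction has none fewer and none that breaks. The modes above 2,500 cm-1 move the first reaction's barrier by -4.4 and the second's by +0.2 kcal/mol: the first reaction's part is the lower; all other modes together move the first's by +4.0 and the second's by +1.9 kcal/mol. What the modes above 2,500 cm-1 take in the first reaction, all other modes together about give back. As in 67 of 100 pairs of this kind, the reaction with a hydrogen among the atoms whose bonds form or break has the lower zero-point step; this share is counted over all pairs of the kind, and asks only which zero-point step is the lower.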